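Bonds to make and break in `O=[C:2]([CH:6]=[N+:5]=[N-:3])[CH2:9]C(F)(F)F>>[N:3]#[N:5].O=[C:2]=[CH:6][CH2:9]C(F)(F)F`: C9-C6 forms, C9-C2 breaks and C6-N5 breaks. As drawn, from left to right, this step is a Wolff rearrangement. Left side, one molecule: the diazo ketone `[N-:3]=[N+:5]=[CH:6][C:2](=O)[CH2:9]C(F)(F)F`. Right side, two molecules: dinitrogen `[N:3]#[N:5]` and the ketene `O=[C:2]=[CH:6][CH2:9]C(F)(F)F`. Reactant atoms now. C2 is the carbonyl carbon, double-bonded to oxygen, with C6 and C9 as its two carbon neighbours. C6 is the diazo carbon, with one hydrogen, a single bond to C2 and a double bond to N5. N5 holds the formal plus charge and is double-bonded to the terminal N3, which holds the formal minus charge. C9 is a methylene carbon bearing the trifluoromethyl group. On the product side, N5 and N3 form a separate molecule, and N5-N3 rises to a triple bond. C9 passes from C2 to C6, and C2-C6 rises to a double bond. In the ketene, C2 has two neighbours, the oxygen and C6, each joined by a double bond; C6 carries one hydrogen and C9. Both product molecules are drawn with zero formal charge. A reaction energy is the difference between the separate, relaxed molecules of the two sides; all energies are electronic energies in the gas phase; one set of geometries, optimised at B3LYP-D3(BJ)/def2-SVP, serves both levels. This step's reaction energy reads -34.0 kcal/mol at M06-2X/def2-TZVP and -35.2 kcal/mol at ωB97M-V/def2-TZVP; the shift is -1.2 kcal/mol. Among the 110 steps counted for this class, the same change of level shifts the reaction energy by -1.4 kcal/mol in the median, by -1.6 kcal/mol to -1.2 kcal/mol in eight of ten; among those counted, this step lies at the upper end of that span. With a further step of this class in hand, take 1.4 kcal/mol off the value at M06-2X/def2-TZVP, and the result estimates its reaction energy at ωB97M-V/def2-TZVP, with a margin of 0.2 kcal/mol, as far as that span reaches from the median; that margin is on the change of level alone. For this step the rule yields -34.0 kcal/mol less 1.4 kcal/mol, that is -35.4 kcal/mol, against -35.2 kcal/mol at ωB97M-V/def2-TZVP; the difference, 0.2 kcal/mol, is inside the margin.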